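I start with what is drawn. The first molecule is `Br[C:3]#[N+:1][O-:8]`. C3 carries the bromine and is triply bonded to N1. N1 has the formal positive charge, O8 the negative one. The second molecule is `C[C:9](C)=[CH2:6]`. C9 carries two methyl groups. C6 is a plain methylene end. The alkene has two unlike ends, and the three-atom unit C3, N1, O8 has two unlike ends as well.

That gives me a fork. I can join the pieces in two ways. On the substituted carbon at carbon path, C3-C9 forms and O8-C6 forms, and the product is `C[C:9]1(C)[CH2:6][O:8][N:1]=[C:3]1Br`. On the substituted carbon at oxygen path, C3-C6 forms and O8-C9 forms, and the product is `C[C:9]1(C)[CH2:6][C:3](Br)=[N:1][O:8]1`. Each product is a ring of five atoms with the bromine still on C3. In the drawings the triple bond C3-N1 becomes a double bond in both products. The alkene bond between C6 and C9 drops to a single bond in both.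

My questions are these. How long are the new bonds at each saddle point? How far have they come? How high is each barrier? Which product side lies where in energy?

I take the geometry before any energy. I need a convention for progress: by bond order is meant the Wiberg bond order in the IAO basis, at B3LYP-D3(BJ)/def2-SVP.

I begin with the substituted carbon at carbon path. Its five reacting atoms form a ring, and the optimised structure has 2.30 Å for C3-C9 and 2.36 Å for O8-C6 at the transition state of the substituted carbon at carbon path. On progress, C3-C9 stands at 26% of its change in bond order, and O8-C6 stands at 23% of its change in bond order.

Now the substituted carbon at oxygen path. Again a ring of five reacting atoms, and here the saddle point shows 2.28 Å for C3-C6 and 2.52 Å for O8-C9 at the transition state of the substituted carbon at oxygen path. As for the bond orders, C3-C6 stands at 24% of its change in bond order, and O8-C9 stands at 17% of its change in bond order.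

Where on the way from reactants to product do these saddle points lie? In the calculation, the transition state is early in both paths.

Now I need energies, and I fix the convention once: what follows is electronic energy at ωB97M-V/def2-TZVP on geometries from B3LYP-D3(BJ)/def2-SVP in the gas phase wherever nothing else is named, with each barrier counted from the separated molecules.

How do the two barriers compare from the common zero? The computed answer is that going from the substituted carbon at carbon path to the substituted carbon at oxygen path lowers the barrier in electronic energy above the separated molecules at ωB97M-V/def2-TZVP//B3LYP-D3(BJ)/def2-SVP in the gas phase by 3.3 kcal/mol, from 13.2 kcal/mol to 9.9 kcal/mol.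

I commit to the verdict: the substituted carbon at oxygen path is favoured over the substituted carbon at carbon path, of the paths computed.

What about the product sides? On that point, the reaction energy in electronic energy between the separate, relaxed molecules of the two sides at ωB97M-V/def2-TZVP//B3LYP-D3(BJ)/def2-SVP in the gas phase on the substituted carbon at carbon path, -56.6 kcal/mol, is higher than that on the substituted carbon at oxygen path, -60.7 kcal/mol.

One more check remains, the barriers at the level of the geometries themselves. There, the barrier in electronic energy above the separated molecules at B3LYP-D3(BJ)/def2-SVP in the gas phase on the substituted carbon at carbon path, 7.9 kcal/mol, is higher than that on the substituted carbon at oxygen path, 4.9 kcal/mol.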